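A methyl group, a ring carbonyl, a ring oxygen and a pyridine ring sit on or next to the reacting atoms in `C[c:4]1[cH:9][cH:5]c(=O)o[cH:7]1.c1ccc([C:1]#[CH:8])nc1>>C[C:4]1=[CH:9][C@H:5]2C(=O)O[C@@H:7]1[CH:8]=[C:1]2c1ccccn1`. The step drawn here, read from left to right, is a Diels-Alder reaction of a 2-pyrone with an alkyne. The pyrone `C[c:4]1[cH:9][cH:5]c(=O)o[cH:7]1` is a six-membered ring of five carbons and one oxygen. C4 carries the methyl group, and C9, C5 and C7 each carry one hydrogen. C5 is bonded to the carbonyl carbon, and C7 is bonded to the ring oxygen, so both ends of the diene stand next to the ester group of the ring. Drawn with localised bonds, the diene has double bonds at C5-C9 and C4-C7, with C9-C4 as the single bond between them. The alkyne `[CH:8]#[C:1]c1ccccn1` has C1 and C8 joined by a triple bond. C1 carries the pyridine ring, attached through the ring carbon next to the nitrogen, and C8 is the terminal carbon with its one hydrogen. Two bonds form: C5-C1 and C7-C8. The carbon beside the carbonyl therefore takes the alkyne carbon that bears the pyridine ring, and the carbon beside the ring oxygen takes the terminal carbon. C5-C9 drops to a single bond, C4-C7 drops to a single bond, and C9-C4 rises to a double bond. C1-C8 is a double bond in the product `C[C:4]1=[CH:9][C@H:5]2C(=O)O[C@@H:7]1[CH:8]=[C:1]2c1ccccn1`. That product is a bicycle with C5 and C7 as bridgeheads, each keeping its hydrogen. Three two-atom bridges link them: C9 and C4 with the methyl group, the ester group, and C1 and C8 with the pyridine ring. Gas phase, electronic energies, barriers from the separated molecules; the geometries come from B3LYP-D3(BJ)/def2-SVP. 15.3 kcal/mol at B3LYP-D3(BJ)/def2-SVP, 18.4 kcal/mol at B3LYP-D3(BJ)/def2-TZVP: this step's barrier moves by +3.1 kcal/mol between the two. The class's own record, 77 steps computed alike: a median move of +3.7 kcal/mol, eight of ten from +3.1 kcal/mol to +4.6 kcal/mol: this step lies at the lower edge of that span. The barrier at B3LYP-D3(BJ)/def2-SVP with the class's median added came within 0.9 kcal/mol of the barrier at B3LYP-D3(BJ)/def2-TZVP in eight of ten or more of these steps: allow for as much on a next step of the class. This step's own sum, 19.0 kcal/mol, misses its barrier at B3LYP-D3(BJ)/def2-TZVP by 0.6 kcal/mol: within the allowance; without the median added the miss is 3.1 kcal/mol; this step is one of the 77 steps counted.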